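A: The problem as set: `C[O:2][CH:8](C)[CH2:1][CH2:7]N>>C[O:2][CH2:1][CH:8](C)[CH2:7]N`. How high is the barrier of this step, and where along the path does its transition state lie? What follows is electronic energy at B3LYP-D3(BJ)/def2-SVP in the gas phase wherever nothing else is named, with each barrier counted from the minimum at the reactant end of the path.

B: Read the structures before anything else. What has to happen?

A: The methoxy oxygen O2 sits on C8, and the aminomethyl carbon C7 sits on C1. In the product they have traded places. C8-O2 breaks and C1-O2 forms. C1-C7 breaks and C8-C7 forms. The reacting atoms close a ring of four at the transition state.

B: What would one expect from that alone?

A: The forecaster reasoned that two ordinary single bonds must give way with no small bridging atom to ease the passage. It reasoned that the amino group could not help and that the methyl group on C8 should help only slightly. The forecaster judged the change to be nearly neutral in energy, so the barrier should come from the poor bonding of the bridged arrangement. The forecaster pictured both migrating groups roughly midway. It expected the oxygen bridge to C1 to be tighter than the carbon bridge.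

B: Now the barrier itself.

A: The calculation finds a barrier of 99.4 kcal/mol in electronic energy above the minimum at the reactant end of the path at B3LYP-D3(BJ)/def2-SVP in the gas phase. The blind forecast of 75.0 kcal/mol for the barrier in electronic energy above the minimum at the reactant end of the path at B3LYP-D3(BJ)/def2-SVP in the gas phase lies 24.4 kcal/mol under the calculated value.

B: And the energy between the two ends?

A: The path connects its minima with a reaction energy of 1.2 kcal/mol in electronic energy between the minima at the two ends of the path at B3LYP-D3(BJ)/def2-SVP in the gas phase.

B: How stretched is the four-membered ring?

A: The optimised saddle point has 2.24 Å for C8-C7 and 2.13 Å for C1-O2 and 2.16 Å for C1-C7 and 2.21 Å for C8-O2 at the transition state. On the oxygen bridge, the forecast of 1.95 Å for C1-O2 is 0.18 Å shorter than the calculated value. For the carbon bridge: the forecast of 2.10 Å for C1-C7 is 0.06 Å shorter than the calculated value and counts as a hit.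

B: How far have the bonds gone?

A: A convention comes before that: by bond order is meant the Wiberg bond order in the IAO basis, by charge the IAO charge. The four forming and breaking bonds have made 49% of their change in bond order on average at the transition state. As to the sequence, along the path C8-O2 changes before C1-O2, and along the path C1-C7 changes before C8-C7.

B: Is there any pause along the way?

A: Along the path the bonds change in one stage.

The answer: a barrier of 99.4 kcal/mol in electronic energy above the minimum at the reactant end of the path at B3LYP-D3(BJ)/def2-SVP in the gas phase; a central transition state.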